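In the reaction as drawn, `C/[C:5]([CH:2]=[CH2:4])=[CH:9]\COC/[CH:7]=[CH:8]/C(F)(F)F>>C[C:5]1=[CH:2][CH2:4][C@H:8](C(F)(F)F)[C@H:7]2COC[C@H:9]12`, both reacting units belong to one open chain. At one end of that chain, C5 carries a methyl group and a vinyl unit made up of C2 and C4. C5 is also double-bonded to C9, and C9 bears one hydrogen and the methylene group that opens the tether. The four carbons C4, C2, C5 and C9 thus make up a diene, with C4 as its methylene end and C9 as its substituted end. At the other end of the chain stands a second double bond, C8-C7. C8 carries the trifluoromethyl group, and C7 carries the methylene group that leads back to the ether oxygen. Three atoms link C9 to C7: a methylene group, the oxygen and a second methylene group. Neither side of the reaction bears a formal charge.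

Setting the two sides against each other gives the new connections. C4-C8 forms, joining the methylene end of the diene to the carbon that bears the trifluoromethyl group. C9-C7 forms as well, joining the two carbons that carry the tether. The product `C[C:5]1=[CH:2][CH2:4][C@H:8](C(F)(F)F)[C@H:7]2COC[C@H:9]12` as drawn holds a six-membered carbocycle fused to a five-membered ring with the oxygen in it. Its one remaining carbon-carbon double bond lies between C5 and C2, and the methyl group stays on C5. C8, C7 and C9 are drawn with defined configurations. The calculation describes the transition state of this step as trans. The height of the barrier lies beyond the drawings and rests on the calculation.

No structure was relaxed in a solvent: each number there rests on single points at the gas-phase geometries and is set against the gas phase; energies are electronic, at B3LYP-D3(BJ)/def2-SVP, the barrier counted from the minimum at the reactant end of the path; 0.5 kcal/mol or less counts as about the same. The calculation gives the step a barrier of 17.6 kcal/mol in the gas phase. In acetonitrile the conductor-like model lowers the barrier by 0.6 kcal/mol and SMD lowers it by 0.7 kcal/mol. In toluene the conductor-like model lowers the barrier by 0.4 kcal/mol and SMD lowers it by 0.3 kcal/mol: both count as about the same as in the gas phase. Acetonitrile and toluene leave the barrier about where the other does, 0.2 kcal/mol apart, both in the conductor-like model. Charges are IAO charges. The labelled atoms are the diene carbons C4, C2, C5 and C9 and the carbons C7 and C8 of the second double bond: at them C4-C8 and C9-C7 form, C2-C5 rises to a double bond, and C4-C2, C5-C9 and C8-C7 each drop to a single bond. Signs aside, the labelled atoms bear about as much charge at the transition state as at the reactant end of the path. In every 100 steps computed alike whose labelled atoms bear about as much charge, signs aside, at the transition state, acetonitrile in the conductor-like model lowers the barrier in 47, raises it in 18 and leaves it about the same in 35: this step belongs to the 47 with the lower barrier; in SMD acetonitrile lowers this step's barrier.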